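Which way round can these two molecules join, and how high is the barrier for each way?

Start with what the drawings show. The diene is `CO/[CH:7]=[CH:2]/[CH:8]=[CH2:3]`: C7 at one terminus carries the methoxy group, and the other terminus, C3, is a methylene end. The dienophile is `O=C[C:6](F)=[CH2:5]`: C6 carries both the fluorine and the formyl group, and its partner C5 is a methylene end. Each molecule has a substituted end and a bare end, and they can meet in two ways.

In the ortho paths, drawn as `CO/[CH:7]=[CH:2]/[CH:8]=[CH2:3].O=C[C:6](F)=[CH2:5]>>CO[C@@H:7]1[CH:2]=[CH:8][CH2:3][CH2:5][C@:6]1(F)C=O`, C3-C5 and C7-C6 form. In the meta paths, drawn as `CO/[CH:7]=[CH:2]/[CH:8]=[CH2:3].O=C[C:6](F)=[CH2:5]>>CO[C@H:7]1[CH:2]=[CH:8][CH2:3][C@:6](F)(C=O)[CH2:5]1`, C3-C6 and C7-C5 form. Under either pairing, C8-C2 rises to a double bond, and C3-C8, C2-C7 and C5-C6 each drop to a single bond. Each pairing comes in two forms that make the same bonds, endo and exo, and these go by the formyl group: endo means it points towards the diene's two inner carbons, exo means away from them. In all four paths, the reacting atoms form a ring of six atoms at the transition state.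

The forecaster reasoned that the methoxy group on C7 would push electron density through the diene and make C3 its most nucleophilic carbon. It reasoned that the formyl group would pull density out of the double bond and make C5 the most electrophilic carbon. The forecaster expected that this matching of C3 with C5 would dominate the regiochemistry and that the meta paths would pair the wrong ends. Within each pairing it expected a slight advantage for endo. The forecaster expected that the endo ortho path would have the lowest barrier, the exo ortho path the next, then the endo meta path, and the exo meta path the highest.

Unless the sentence names something else, read every energy as electronic energy at ωB97M-V/def2-TZVP on geometries from B3LYP-D3(BJ)/def2-SVP in the gas phase and every barrier as measured from the separated molecules. On the barriers, the blind forecast that the barriers would rise in the order the endo ortho path, the exo ortho path, the endo meta path and the exo meta path holds as far as the calculation tells them apart: in rising order of the barrier in electronic energy above the separated molecules at ωB97M-V/def2-TZVP//B3LYP-D3(BJ)/def2-SVP in the gas phase: the endo ortho path, 15.9 kcal/mol; the exo ortho path, 17.1 kcal/mol; the endo meta path, 18.7 kcal/mol, and the exo meta path, 18.8 kcal/mol, about the same.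

Now the ortho pair on its own. The barrier in electronic energy above the separated molecules at ωB97M-V/def2-TZVP//B3LYP-D3(BJ)/def2-SVP in the gas phase of the exo ortho path lies 1.2 kcal/mol above that of the endo ortho path. The endo ortho path is favoured over the exo ortho path, of the paths computed. Across the two pairings, the barrier in electronic energy above the separated molecules at ωB97M-V/def2-TZVP//B3LYP-D3(BJ)/def2-SVP in the gas phase of the endo meta path lies 2.8 kcal/mol above that of the endo ortho path. The whole series spans a range of 2.9 kcal/mol between the lowest and the highest value of the barrier in electronic energy above the separated molecules at ωB97M-V/def2-TZVP//B3LYP-D3(BJ)/def2-SVP in the gas phase in the series.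

Next come the transition states themselves. Bond orders are Wiberg bond orders in the IAO basis and charges are IAO charges, at B3LYP-D3(BJ)/def2-SVP. The transition state is early in all four paths. In the ortho pair, the two forming bonds have made 32% of their change in bond order on average at the transition state of the endo ortho path, and the two forming bonds have made 32% of their change in bond order on average at the transition state of the exo ortho path. In the meta pair, the two forming bonds have made 36% of their change in bond order on average at the transition state of the endo meta path, and the two forming bonds have made 36% of their change in bond order on average at the transition state of the exo meta path.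

How evenly do the two forming bonds move? In rising order of the synchronicity at the transition state: the endo ortho path, 0.44, and the exo ortho path, 0.46, about the same; the endo meta path, 0.80, and the exo meta path, 0.82, about the same. And which of the two is in front on the ortho side? At the transition state of the endo ortho path, C3-C5 is further along than C7-C6, and at the transition state of the exo ortho path, C7-C6 is less advanced than C3-C5.

The charges on the dienophile's two reacting carbons can stand beside each other. The endo ortho path has a charge of -0.26 e on C5 at the transition state of the endo ortho path and a charge of 0.18 e on C6. The endo meta path has a charge of -0.31 e on C5 at the transition state of the endo meta path and a charge of 0.24 e on C6.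

Each product is a six-membered ring holding one double bond, C8-C2. On the product side, in rising order of the reaction energy in electronic energy between the separate, relaxed molecules of the two sides at ωB97M-V/def2-TZVP//B3LYP-D3(BJ)/def2-SVP in the gas phase: the endo meta path, -43.9 kcal/mol; the exo meta path, -42.8 kcal/mol, and the endo ortho path, -42.6 kcal/mol, and the exo ortho path, -42.0 kcal/mol, about the same.

The endo ortho path also has a 7.1 kcal/mol barrier in electronic energy above the separated molecules at B3LYP-D3(BJ)/def2-SVP in the gas phase on the endo ortho path. The exo ortho path has an 8.7 kcal/mol barrier in electronic energy above the separated molecules at B3LYP-D3(BJ)/def2-SVP in the gas phase on the exo ortho path. The endo meta path has an 11.9 kcal/mol barrier in electronic energy above the separated molecules at B3LYP-D3(BJ)/def2-SVP in the gas phase on the endo meta path. The exo meta path has a 12.8 kcal/mol barrier in electronic energy above the separated molecules at B3LYP-D3(BJ)/def2-SVP in the gas phase on the exo meta path.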